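Before any number is trusted, what do the drawn structures say? In `C[C:5](C)=[CH:4][NH2:9]` the carbon C5 bears two methyl groups and is joined by a double bond to C4, which carries the amino nitrogen N9 with its hydrogen H9. In `N[C:3]#[CH:1]` the carbon C3 bears an amino group and is joined by a triple bond to the terminal carbon C1. The product is `[H]/[N:9]=[CH:4]/[C:5](C)(C)[C:3](N)=[CH2:1]`.

Which bonds have to change? C5-C3 forms and H9-C1 forms, while N9-H9 breaks. N9-C4 rises to a double bond, and C5-C4 drops to a single bond. In the alkyne partner, the triple bond between its two carbons is drawn as a double bond in the product. At the saddle point the reacting atoms form a ring of six atoms: C1, C3, C5, C4, N9 and H9.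

How high is the barrier, and from where is it counted? A convention has to be fixed, and it is this: barriers are counted from the separated molecules; unless something else is named they are given in electronic energy, in the gas phase, at B3LYP-D3(BJ)/def2-SVP. The saddle point and the minima on both sides were optimised at B3LYP-D3(BJ)/def2-SVP; every other level is a single point on those structures.

What does each level make of this step? The geometry's own level yields a barrier in electronic energy above the separated molecules at B3LYP-D3(BJ)/def2-SVP in the gas phase that comes to 19.4 kcal/mol. Next to it stands a barrier in electronic energy above the separated molecules at B3LYP/def2-SVP//B3LYP-D3(BJ)/def2-SVP in the gas phase that comes to 26.9 kcal/mol. The third level brings a barrier in electronic energy above the separated molecules at ωB97M-V/def2-TZVP//B3LYP-D3(BJ)/def2-SVP in the gas phase that comes to 28.8 kcal/mol.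

How wide is the distance of each from the geometry's own level? For the second level named, set against B3LYP-D3(BJ)/def2-SVP, B3LYP/def2-SVP//B3LYP-D3(BJ)/def2-SVP raises the barrier, counted from the separated molecules, by 7.5 kcal/mol, both in electronic energy in the gas phase. For the third, set against B3LYP-D3(BJ)/def2-SVP, ωB97M-V/def2-TZVP//B3LYP-D3(BJ)/def2-SVP raises the barrier, counted from the separated molecules, by 9.4 kcal/mol, both in electronic energy in the gas phase.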